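The forecaster's first thought on seeing the structures was that one cyclic event should carry all the changes. The reaction as drawn is `C[CH2:2][C:4](C)(C)[NH2:3].C=[C:9]=[CH2:6]>>C[C:4](C)=[NH:3].C=[C:9]([CH3:6])[CH2:2]C`. Partner A is `C[CH2:2][C:4](C)(C)[NH2:3]`, which bears C2, N3, C4 and H3, and partner B is `C=[C:9]=[CH2:6]`, which bears C6 and C9. In partner A, C4 bears two methyl groups as well as C2 and N3, and C2 carries one methyl group. Partner B has two cumulated double bonds, with C9 at their centre and C6 at one end. Read off the drawing, H3 moves from N3 to C6, and C2 with its methyl group moves from C4 to C9. N3-H3 and C4-C2 break, C6-H3 and C2-C9 form, C4-N3 rises to a double bond and C9-C6 drops to a single bond. The reacting atoms H3, N3, C4, C2, C9 and C6 form a ring of six atoms.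

The forecaster reasoned that an unactivated carbon-carbon sigma bond should be costly to cleave in a neutral closed-shell molecule. The forecaster argued, mistakenly, that no heteroatom lone pair would push in the right place; in fact the lone pair on N3 sits next to the breaking C4-C2 bond and can push into it. The central allene carbon was thought to be a weak electrophilic acceptor. The forecaster concluded that the barrier should stand well above those of ordinary ene reactions. The forecaster judged the reaction to be roughly thermoneutral. Both breaking bonds were expected to stretch substantially before new bonding could compensate. The transition state should therefore sit at the centre of the path. The forecaster pictured C4-C2 stretched and N3-H3 lengthened, with H3 roughly shared between N3 and C6.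

The energies come first. The level is ωB97M-V/def2-TZVP//B3LYP-D3(BJ)/def2-SVP in the gas phase and the energies are given in electronic energy, unless something else is named; a barrier is counted from the complex of the two partners. Distortion of each partner and the interaction between them make up the climb. The 68.4 kcal/mol of electronic energy to distort partner A, the 18.5 kcal/mol of electronic energy to distort partner B and the electronic interaction energy of -13.8 kcal/mol between them add up to the barrier of 73.1 kcal/mol in electronic energy above the separated molecules at B3LYP-D3(BJ)/def2-SVP in the gas phase. The main figure of the calculation for the climb is an 88.0 kcal/mol barrier in electronic energy above the complex of the two partners at ωB97M-V/def2-TZVP//B3LYP-D3(BJ)/def2-SVP in the gas phase. The blind forecast of 58.0 kcal/mol for the barrier in electronic energy above the complex of the two partners at ωB97M-V/def2-TZVP//B3LYP-D3(BJ)/def2-SVP in the gas phase was 30.0 kcal/mol too low. For the step as a whole there is a reaction energy in electronic energy between the minima at the two ends of the path at ωB97M-V/def2-TZVP//B3LYP-D3(BJ)/def2-SVP in the gas phase that comes to -23.6 kcal/mol. At this level and between these minima, the step is more exothermic than the forecaster's guess of roughly thermoneutral.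

The next question concerns the electrons passing between the two molecules. Among the frontier orbitals, the gap from the HOMO of partner A to the LUMO of partner B at B3LYP-D3(BJ)/def2-SVP, 6.5 eV, is smaller than the gap from the HOMO of partner B to the LUMO of partner A at B3LYP-D3(BJ)/def2-SVP, 8.6 eV. The charges are IAO charges and the bond orders are of Wiberg's kind, in the IAO basis, at B3LYP-D3(BJ)/def2-SVP. For the charge between the partners, partner A has given up 0.25 e of charge at the transition state, and partner B has taken up 0.25 e of charge at the transition state.

The geometry of the ring comes next, beginning with the bond from nitrogen to the migrating hydrogen. This bond shows an N3-H3 distance of 1.02 Å at the reactant end of the path and an N3-H3 distance of 1.05 Å at the transition state. The forecast of 1.35 Å for N3-H3 was 0.30 Å too long. The carbon-carbon bond on the amine side shows a C4-C2 distance of 1.55 Å at the reactant end of the path and a C4-C2 distance of 2.37 Å at the transition state. The forecast of 2.15 Å for C4-C2 was 0.22 Å too short. The two new contacts in the ring come to a C6-H3 distance of 1.94 Å and a C2-C9 distance of 2.12 Å.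

Bond orders then measure how far each change has come. The bond order of C2-C9 at the transition state, 0.44, is larger than that of C6-H3, 0.09, and the bond order of N3-H3 at the transition state, 0.80, is larger than that of C4-C2, 0.37. The two bonds between heavy atoms that change in order carry a C4-N3 bond order of 1.33 at the transition state and a C9-C6 bond order of 1.63. Expressed as progress, C4-C2 stands at 62% of its change in bond order, and C2-C9 stands at 43% of its change in bond order. For the two bonds to hydrogen, N3-H3 stands at 13% of its change in bond order, and C6-H3 stands at 9% of its change in bond order. The path has a single stage, with a synchronicity of 0.56 at the transition state. On average the four forming and breaking bonds stand at 32% of their change in bond order at the transition state. The blind forecast that the transition state would be central does not hold: the transition state is early.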